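On the drawing of `C[n:9]1[n:2][n:6][c:5](-c2ccc(C3CCCC3)o2)[n:3]1>>C[N-:9][N+:3]#[C:5]c1ccc(C2CCCC2)o1.[N:2]#[N:6]`, a methyl group sits on N9 and a furan ring sits on C5, attached through a furan carbon next to the furan oxygen. As drawn, from left to right, this step is a loss of dinitrogen from a 2-substituted tetrazole to a nitrile imine. The other furan carbon next to that oxygen carries a cyclopentyl group, a saturated ring of five carbons. The tetrazole is a ring of five atoms, four nitrogens and one carbon, and it runs N9, N2, N6, C5, N3 and back to N9. The methyl-bearing N9 stands between N2 and N3, and C5 stands between N6 and N3. No atom of the reactant is drawn with a formal charge.

Two bonds break: C5-N6 and N9-N2. These two breaks open the ring in two places and split off the neighbouring ring atoms N2 and N6 as dinitrogen, where N2-N6 is drawn as a triple bond and each of the two nitrogens has the other as its one partner. The second product is an open chain of C5, N3 and N9. C5-N3 is drawn there as a triple bond. C5 has two neighbours in this chain product, N3 and the furan carbon, where the tetrazole gave it three. N3 bears a formal positive charge, and N9, with N3 and the methyl group as its two neighbours, bears a formal negative charge.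

A barrier is counted from the reactant at its lowest located minimum; the level is B3LYP-D3(BJ)/def2-SVP throughout, and the kind of energy is electronic; the geometries are those optimised in the gas phase, and a solvent model enters by single-point energies on them. From a conductor-like polarizable continuum model of acetonitrile to the SMD (solvation model based on density) continuum model of acetonitrile this step's barrier goes from 47.0 kcal/mol to 48.0 kcal/mol: a change of +1.0 kcal/mol. Across the 274 steps counted in this class, eight of ten shifts lie from +0.7 kcal/mol to +1.3 kcal/mol, around a median of +1.1 kcal/mol; this step is one of the counted; it lies within that span. If a further step of this class is in question, the class's rule gives that step's barrier in the SMD model of acetonitrile as the one in the conductor-like model of acetonitrile plus 1.1 kcal/mol, in most cases within 0.4 kcal/mol, the farthest that the span runs from its median; the margin takes up the spread of the shift: how near a continuum model comes to a real solvent is another matter. Taking this step as the case, 47.0 kcal/mol plus 1.1 kcal/mol is 48.1 kcal/mol; computed in the SMD model of acetonitrile, the barrier is 48.0 kcal/mol, and that leaves 0.1 kcal/mol, inside the margin; had nothing been added, 1.0 kcal/mol would lie between the two.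

How often such an estimate holds was counted on some computed cases of the class; for further cases it may hold less often.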